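Faced with `C1CC[S:4]C1.COC(=O)[CH2:5][Cl:6]>>COC(=O)[CH2:5][S+:4]1CCCC1.[Cl-:6]`, the forecaster reasoned that the sulfur of the ring would attack the methylene carbon C5 and that chloride would leave in the same single step. The step drawn here, read from left to right, is a bimolecular alkylation of a sulfide by an alkyl halide to a sulfonium salt. Partner A is `C1CC[S:4]C1`, which bears S4, and partner B is `COC(=O)[CH2:5][Cl:6]`, which bears C5 and Cl6.

What can be read from the drawing? Partner A is a saturated ring of five atoms, four carbons and one sulfur, with no substituent. In partner B the methylene carbon C5 is joined to the ester group on one side and to Cl6 on the other. On the left of the arrow, S4 is joined to two ring carbons. On the right it is joined to three carbons and carries a formal positive charge, and Cl6 stands alone as chloride. S4-C5 forms and C5-Cl6 breaks, and no other bond changes.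

What should the transition state look like? The forecaster pictured the sulfur arriving as the chloride departs. It judged the ring sulfur to be a soft, polarizable nucleophile with open access at the attacking atom. It thought chloride a decent leaving group but an unexceptional one. It reasoned that the bond to chloride would have to stretch clearly before chloride could go. The forecaster assumed that both bonds have the same ordinary length when complete. It expected the forming and the breaking bond to stand at one common length at the saddle point, and it judged the transition state to be central.

How high should the climb be? The forecaster argued that two molecules joining in one step would lose translational entropy. It reasoned that the ester group beside C5 should help the saddle through overlap of its carbonyl with the reacting carbon. It also expected the polar medium to ease the emerging ion pair. The forecaster concluded with a single figure for the free-energy barrier.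

What kind of path does the calculation describe? The path has a single stage. The optimised saddle point has a single imaginary frequency of 425i cm-1.

How long are the two bonds at that point? The breaking bond opens the path with C5-Cl6 at 1.82 Å at the reactant end of the path and stands at the saddle point with C5-Cl6 at 2.33 Å at the transition state. The forecast of 2.40 Å for C5-Cl6 was 0.07 Å too long, which counts as a hit. The forming bond closes the path with S4-C5 at 1.82 Å at the product end of the path, and the saddle point has S4-C5 at 2.45 Å at the transition state. The forecast of 2.40 Å for S4-C5 was 0.05 Å too short, which counts as a hit.

The look of the saddle point is the next question. Charges are IAO charges and bond orders are Wiberg bond orders in the IAO basis, at B3LYP-D3(BJ)/ma-def2-SVP (with p functions on hydrogen). The structure carries S4-C5 with a bond order of 0.40 at the transition state and C5-Cl6 with a bond order of 0.45. S4-C5 stands at 40% of its change in bond order, and C5-Cl6 stands at 54% of its change in bond order. The two forming and breaking bonds have made 47% of their change in bond order on average. In the motion across the saddle, S4-C5 makes up 50% of the stretching of the two forming and breaking bonds in the imaginary mode, and C5-Cl6 makes up 50% of the stretching of the two forming and breaking bonds in the imaginary mode. The blind forecast that the transition state would be central holds: the transition state is central.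

Where does the charge go? The path opens with -0.02 e on S4 at the reactant end of the path and -0.13 e on Cl6. The saddle point then has 0.26 e on S4 at the transition state and -0.58 e on Cl6. Between the two molecules, partner A has given up 0.40 e of charge at the transition state, and partner B has taken up 0.40 e of charge at the transition state.

What remains is the energy of the step. Energies are given in free energy (harmonic, 1 atm) at PBE0-D3(BJ)/def2-TZVP//B3LYP-D3(BJ)/ma-def2-SVP (with p functions on hydrogen) in a conductor-like polarizable continuum model of acetonitrile, unless something else is named, and a barrier is counted from the separated molecules; the geometries were optimised in that medium too. Between the two ends of the step the calculation places a 3.3 kcal/mol reaction energy in free energy (harmonic, 1 atm) between the separate, relaxed molecules of the two sides at PBE0-D3(BJ)/def2-TZVP//B3LYP-D3(BJ)/ma-def2-SVP (with p functions on hydrogen) in a conductor-like polarizable continuum model of acetonitrile.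

What does it cost to bring the partners into shape? The sulfur ring needs 0.2 kcal/mol of electronic energy to distort partner A into its transition-state shape at B3LYP-D3(BJ)/ma-def2-SVP (with p functions on hydrogen) in a conductor-like polarizable continuum model of acetonitrile. The ester needs 25.7 kcal/mol of electronic energy to distort partner B into its transition-state shape at B3LYP-D3(BJ)/ma-def2-SVP (with p functions on hydrogen) in a conductor-like polarizable continuum model of acetonitrile. Against these distortions stands an electronic interaction energy of -17.4 kcal/mol between the two distorted partners at the transition state at B3LYP-D3(BJ)/ma-def2-SVP (with p functions on hydrogen) in a conductor-like polarizable continuum model of acetonitrile.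

How high is the climb, then? On the electronic side the step shows an 8.6 kcal/mol barrier in electronic energy above the separated molecules at B3LYP-D3(BJ)/ma-def2-SVP (with p functions on hydrogen) in a conductor-like polarizable continuum model of acetonitrile. The calculated climb in the end is a 25.5 kcal/mol barrier in free energy (harmonic, 1 atm) above the separated molecules at PBE0-D3(BJ)/def2-TZVP//B3LYP-D3(BJ)/ma-def2-SVP (with p functions on hydrogen) in a conductor-like polarizable continuum model of acetonitrile. The blind forecast of 22.0 kcal/mol for the barrier in free energy (harmonic, 1 atm) above the separated molecules at PBE0-D3(BJ)/def2-TZVP//B3LYP-D3(BJ)/ma-def2-SVP (with p functions on hydrogen) in a conductor-like polarizable continuum model of acetonitrile was 3.5 kcal/mol too low.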